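The 3-furyl member is drawn as `C[Si:2](C)(C)[CH2:4][C:8](c1ccoc1)=[O:7]>>C[Si:2](C)(C)[O:7][C:8](c1ccoc1)=[CH2:4]`, the cyclopropyl member as `C[Si:2](C)(C)[CH2:4][C:8](C1CC1)=[O:7]>>C[Si:2](C)(C)[O:7][C:8](C1CC1)=[CH2:4]`. As drawn, from left to right, either reaction is a 1,3-shift of a silyl group from carbon to oxygen.

What stays the same in both reactions is the working end of the molecule. Each starting material is a ketone: C8 carries a double bond to O7 and a single bond to the methylene carbon C4, and C4 carries a trimethylsilyl group through Si2. The three methyl groups on Si2 stay in place throughout. In both reactions the Si2-O7 bond forms and the Si2-C4 bond breaks, so silicon leaves carbon and ends up on the carbonyl oxygen. The C8-O7 bond drops to a single bond, and the C4-C8 bond rises to a double bond. The one change between the two members is the group on C8. It sits directly on the carbon between C4 and O7, one bond from each of the two atoms that trade silicon, and no bond to it is redrawn. In the 3-furyl member that group is a five-membered ring of four carbons and one oxygen, joined through a ring carbon that is not bonded to the ring oxygen. In the cyclopropyl member it is a three-membered ring of carbon. Each product is a silyl enol ether with a terminal methylene at C4 and the ring group still on C8.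

Either member's barrier starts from the reactant at its lowest located minimum; both kinds of energy are computed on one set of geometries, optimised at B3LYP-D3(BJ)/def2-SVP, with the harmonic frequencies from there; the level B3LYP-D3(BJ)/def2-SVP and the gas phase apply to every barrier here; gaps of 1.0 kcal/mol or less are left uncalled; for the free energies every molecule counts as an ideal gas at 1 atm and 298.15 K. In electronic energy the barrier is 33.6 kcal/mol for the 3-furyl member and 34.1 kcal/mol for the cyclopropyl member, a gap of 0.5 kcal/mol: too close to call. The barriers in free energy are 33.2 kcal/mol for the 3-furyl member and 34.3 kcal/mol for the cyclopropyl member: the 3-furyl member has the lower barrier, by 1.1 kcal/mol. Going from electronic energy to free energy, the barrier of the 3-furyl member moves by -0.4 kcal/mol, that of the cyclopropyl member by +0.2 kcal/mol; taken as the cyclopropyl member's barrier less the 3-furyl member's, the gap is +0.5 kcal/mol in electronic energy and +1.1 kcal/mol in free energy, a move of 0.6 kcal/mol. Across 196 counted pairs of 185 reactions in this class, a gap moves by 0.5 kcal/mol in the median where a barrier moves by 0.4 kcal/mol (sizes alone), and by 0.9 kcal/mol or less in eight pairs of ten; where the gap is called in electronic energy, in 127 pairs, the order holds in free energy in 105, turns in none and is too close to call in 22; the count takes in this pair too. Turning to a further pair of the class, carry the gap over from electronic energy to free energy unchanged and allow 0.9 kcal/mol, which covers eight cases of ten; the barriers themselves move no further in this class: 0.4 kcal/mol in the median against 0.5 kcal/mol; these numbers are on the change of the kind of energy alone, not on how true the harmonic treatment is. This pair's gap moves by 0.6 kcal/mol, within the allowance of 0.9 kcal/mol; in electronic energy the two are too close to call; in free energy the 3-furyl member has the lower barrier.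

How often such an estimate holds was counted on some computed cases of the class; for further cases it may hold less often.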